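Student: Can you walk me through this step, starting from the molecules on each side?

Tutor: Gladly, and we begin with what sits at the reacting atoms. The left side has `CC[C:3](=[C:8]=[O:4])[C:1](C)=[O:7]`, where C3 carries an ethyl group and is double-bonded to C8, and C8 is double-bonded to O4. C3 also carries C1, the carbon of an acetyl group: C1 bears a methyl group and is double-bonded to O7. Beside it stands `C[C:10]#[CH:2]`, an alkyne with the triple bond C10-C2, a methyl group on C10 and a hydrogen on C2. The right side has `CC[c:3]1[c:8](=[O:4])[cH:2][c:10](C)[o:7][c:1]1C`. As drawn, from left to right, this step is a [4+2] cycloaddition of an alpha-oxoketene with an alkyne to a 4H-pyran-4-one.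

Two bonds form. O7-C10 is a new bond, joining the acetyl oxygen to the methyl-bearing end of the alkyne. C8-C2 is a new bond, joining the carbon that carries O4 to the end that bears the hydrogen. No bond is gone outright. O7-C1 drops to a single bond, C3-C8 drops to a single bond, and C1-C3 rises to a double bond. C10-C2 is a double bond on the product side. The ring of the product has six atoms, one of them oxygen.

Both levels are run on one set of geometries, from B3LYP-D3(BJ)/def2-SVP; a reaction energy is the difference between the separate, relaxed molecules of the two sides; all energies are electronic energies in the gas phase. From B3LYP-D3(BJ)/def2-SVP to ωB97M-V/def2-TZVP this step's reaction energy goes from -64.9 kcal/mol to -59.6 kcal/mol: a shift of +5.3 kcal/mol. Within the class, over 277 counted steps, the median shift is +6.0 kcal/mol and eight of ten fall between +4.5 kcal/mol and +7.2 kcal/mol; this step, one of those counted, lies inside that span. With a further step of this class in hand, add 6.0 kcal/mol to the value at B3LYP-D3(BJ)/def2-SVP, and the result estimates its reaction energy at ωB97M-V/def2-TZVP, with a margin of 1.5 kcal/mol, as far as that span reaches from the median; what the margin covers is the shift's spread among the counted steps, not the error of either level. Worked on this step, -64.9 kcal/mol plus 6.0 kcal/mol makes -58.9 kcal/mol; the calculation at ωB97M-V/def2-TZVP has -59.6 kcal/mol, 0.7 kcal/mol away, inside the margin.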